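Here is the step: `[Rh+2:6]<-1<-2<-3<-4(<-[cH]5[cH]1[cH-]4[cH]2[cH]35)(<-[n:2]1c(-c2ccccc2Cl)cc(-c2ccc(cc2)O)cc1-c1nccc[cH:4]1)[O:1]C(C)=[O:3]>>[Rh+2:6]<-1<-2<-3<-4<-5(<-[cH-]6[cH]1[cH]2[cH]4[cH]63)(<-[O:1]=C([OH:3])C)[c:4]1cccnc1-c1cc(cc([n:2]15)-c1ccccc1Cl)-c1ccc(cc1)O`. Start at the hydroxyl on the far phenyl ring and walk inward. That ring hangs on a central pyridine, which carries a chlorophenyl ring on one flank of N2 and a second pyridine on the other. The chlorine sits on the phenyl carbon beside the ring junction. From N2 we reach the metal. In the starting complex Rh6 bears cyclopentadienyl and acetate. O1 is the acetate oxygen on the metal, O3 its partner on the same carbon, and H4 sits on C4, the carbon of the second pyridine beside the bond between the rings. As drawn, the step is a metalation of an aromatic carbon by rhodium, with the proton passed to a bound carboxylate. In the drawing Rh6-C4 and H4-O3 form while C4-H4 breaks. The origin of both geometries and energies is a neural network potential, OrbMol v2.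

How near does C4 lie to Rh6 at the outset? At the start C4 touches Rh6, although the drawing gives no bond. Which form of the acetate counts as the start? The start is the form with one arm of the carboxylate free, and the cost of reaching it from the chelate is left out. What is the overall charge of the system? The system carries one positive charge in all, with no counterion.

How does the metal approach C4? Rh6-C4 goes from 2.49 Å through 2.21 Å at the top of the barrier to 2.03 Å. How far has the hydrogen travelled? C4-H4 passes from 1.08 Å in the starting form to 1.26 Å at the top of the barrier. At the top of the barrier H4-O3 is 1.42 Å, in the final form 0.98 Å. Along what line does it cross? The angle C4-H4-O3 is 163° at the top of the barrier. What happens to the tie between Rh6 and O1? Rh6-O1 goes from 2.04 Å in the starting form to 2.08 Å at the top of the barrier and to 2.15 Å in the final form. How wide is the bite at the metal? At the top of the barrier the angle N2-Rh6-C4 is 79°, in the final form 79°.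

OrbMol v2 imitates ωB97M-V/def2-TZVPD, and a small network trained at that level on like steps corrected its electronic energies. Zero-point energy is missing from the electronic energies, while a hydrogen moves in this step. The scale is gas-phase electronic energy, from the starting form. The step passes over a saddle point 8.1 kcal/mol above the start. The barrier belongs to one initial conformer. The second minimum sits 11.3 kcal/mol below the first. Seen from the end, the step faces a return barrier of 19.4 kcal/mol.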